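In the step `Cl[C:4]#[N+:1][N-:5]c1ccccc1.COC[N:8]=[CH2:2]>>COC[N:8]1[C:4](Cl)=[N:1][N:5](c2ccccc2)[CH2:2]1`, how far have the two new bonds come at the transition state, and how high does that point lie?

As drawn, from left to right, this step is a 1,3-dipolar cycloaddition of a nitrile imine to an imine. Partner A is `Cl[C:4]#[N+:1][N-:5]c1ccccc1`, which bears N1, C4 and N5, and partner B is `[CH2:2]=[N:8]COC`, which bears C2 and N8.

Start from the drawn structures. Two bonds form: C4-N8 and N5-C2. In the product, N8, C4, N1, N5 and C2 make up a five-membered ring. N8-C2 drops to a single bond. C4-N1 is drawn triple in partner A and double in the product. As for the groups on these atoms, C4 carries the chlorine, N5 carries the phenyl group, N8 carries the methoxymethyl group, and C2 is a methylene end.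

Two questions are open. Which filled orbital faces the empty orbital of the other partner across the narrower gap? Do the two new bonds grow in step, or does one run ahead?

The frontier orbitals come next: the gap from the HOMO of partner B to the LUMO of partner A at B3LYP-D3(BJ)/def2-SVP, 4.5 eV, is smaller than the gap from the HOMO of partner A to the LUMO of partner B at B3LYP-D3(BJ)/def2-SVP, 5.5 eV.

Now the saddle point itself. The optimised structure has C4-N8 at 2.22 Å and N5-C2 at 2.53 Å at the transition state. For the distance still to cover, compare C4-N8 measuring 1.39 Å at the product end of the path and N5-C2 measuring 1.46 Å.

Lengths alone leave the electrons out of account, and bond orders bring them in. By bond order is meant the Wiberg bond order in the IAO basis, by charge the IAO charge, at B3LYP-D3(BJ)/def2-SVP. The bond order of C4-N8 at the transition state, 0.21, is larger than that of N5-C2, 0.14. The bonds of the old framework show C4-N1 with a bond order of 2.02 at the transition state, N8-C2 with a bond order of 1.80 and N1-N5 with a bond order of 1.39.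

How much of the way from start to finish does each new bond cover by this point? C4-N8 has made 19% of its change in bond order, and N5-C2 has made 14% of its change in bond order. The two forming bonds have made 17% of their change in bond order on average. The transition state is early.

That leaves the sequence of events along the whole path. Along the path N5-C2 lags behind C4-N8, and the path runs in two stages through a single transition state, with no minimum between them.

Only the energies remain: how high is the saddle point, and where does the step end? What follows is free energy (low modes after Grimme, 1 atm) at ωB97X-D/def2-SVP on geometries from B3LYP-D3(BJ)/def2-SVP in the gas phase, with each barrier counted from the complex of the two partners, wherever nothing else is named. The calculation gives a barrier that comes to 8.4 kcal/mol above the complex of the two partners, in free energy (low modes after Grimme, 1 atm) at ωB97X-D/def2-SVP//B3LYP-D3(BJ)/def2-SVP in the gas phase. Closing the ring comes with a -65.1 kcal/mol reaction energy between the minima at the two ends of the path, in free energy (low modes after Grimme, 1 atm) at ωB97X-D/def2-SVP//B3LYP-D3(BJ)/def2-SVP in the gas phase. For steps of this kind the more reliable ωB97M-V/def2-TZVP puts the reaction energy about 3 kcal/mol higher than ωB97X-D/def2-SVP does, which would make it about -62 kcal/mol in free energy for this step.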